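Let us put the step on the board and read it slowly, starting with what the drawing gives us. Here it is as drawn: `CC(=O)OC[C:5](=[S:6])[O:1][c:4]1ccccc1>>CC(=O)OC[C:5]([S:6][c:4]1ccccc1)=[O:1]`.

On the left, C5 carries S6 through a double bond and O1 through a single bond. Its third neighbour is a methylene group whose oxygen holds an acetyl group, so an ester group sits one carbon away from C5. O1 links C5 to C4. C4 is a carbon of a phenyl ring, a six-membered ring that carries no other group. S6 has C5 as its only neighbour.

On the right, the phenyl ring hangs on S6, and O1 has C5 as its only neighbour. C5 keeps its methylene group, with the ester group beyond it.

The step drawn here, read from left to right, is a 1,3 shift of an aryl group from oxygen to sulfur in O-aryl thiono compounds.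

At C4, C4-S6 forms and C4-O1 breaks. At C5, O1-C5 rises to a double bond and C5-S6 drops to a single bond. O1 and S6 stay joined to C5 on both sides of the arrow, so C4 and its ring are what moves from one to the other.

Now we need terms for what comes next. What follows is electronic energy at B3LYP-D3(BJ)/def2-SVP in the gas phase, with each barrier counted from the minimum at the reactant end of the path, wherever nothing else is named. By bond order is meant the Wiberg bond order in the IAO basis.

We walk the path from the reactant end. In the calculation, with our eyes on C4 and its distances to S6 and O1, once 26% of the stretch of the path in which the bonds change lies behind, the electronic energy at B3LYP-D3(BJ)/def2-SVP in the gas phase has come to 33.7 kcal/mol above the minimum at the reactant end of the path; C4-S6 measures 2.45 Å (bond order 0.21), C4-O1 measures 1.67 Å (0.72).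

Where does the transition state lie? The transition state lies at 48% of the stretch of the path in which the bonds change.

And how high does it stand? The climb comes out as a barrier of 42.6 kcal/mol at B3LYP-D3(BJ)/def2-SVP in the gas phase, in electronic energy, above the minimum at the reactant end of the path. Beside that stands a barrier of 44.6 kcal/mol at ωB97M-V/def2-TZVP//B3LYP-D3(BJ)/def2-SVP in the gas phase, in electronic energy, above the minimum at the reactant end of the path.

What share of their change in bond order have the two bonds made by the transition state? The two forming and breaking bonds have made 54% of their change in bond order at the transition state, on average: by that measure (under 40% early, over 60% late) it is central; where it lies on the way, in per cent of the stretch, is another measure.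

Along the path the bonds change in one stage.

Next we return to C4-S6 and C4-O1 on the far side of the transition state: once 96% of the stretch of the path in which the bonds change lies behind, the electronic energy at B3LYP-D3(BJ)/def2-SVP in the gas phase has come to 16.3 kcal/mol above the minimum at the reactant end of the path; C4-S6 measures 2.01 Å (bond order 0.93), C4-O1 measures 2.28 Å (0.04).

The point at 96% of that stretch is not the path's end: its energy stands 27.0 kcal/mol above the minimum at the product end of the path. The step comes out with a -10.7 kcal/mol reaction energy at B3LYP-D3(BJ)/def2-SVP in the gas phase, in electronic energy, between the minima at the two ends of the path.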